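Start with what sits at the reacting atoms in `C[C:7]#[N+:9][CH2-:4].C[C:3]#[C:6]c1cccc(Cl)c1>>C[C:7]1=[N:9][CH2:4][C:6](c2cccc(Cl)c2)=[C:3]1C`. On the left stand two molecules. In the nitrile ylide, C7 carries a methyl group and is triply bonded, as drawn, to N9. N9 carries the formal positive charge and is singly bonded to C4, a methylene end with the formal negative charge. Apart from N9, C4 has just its two hydrogens. In the alkyne, C3 carries a methyl group and C6 carries a phenyl ring with a chlorine at the meta position. So the two alkyne carbons bear different groups, one alkyl and one aryl, and neither has a hydrogen on it.

The step drawn here, read from left to right, is a 1,3-dipolar cycloaddition of a nitrile ylide to an alkyne.

Now the bonds. Two bonds form, and the drawing shows none breaking. C7-C3 is a new bond, joining the methyl-bearing end of the ylide to the methyl-bearing carbon of the alkyne. C4-C6 is the other new bond, joining the methylene end to the aryl-bearing carbon of the alkyne. So each end of the chain C7, N9, C4 picks up one alkyne carbon, and the chain and the alkyne close up into a ring.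

The product is a neutral molecule with one ring of five atoms, four carbons and one nitrogen. Going round that ring from C7, the atoms run N9, C4, C6, C3 and back to C7. C3-C6, triple in the alkyne, is drawn as a double bond in the product. The triple bond of the ylide is likewise drawn as a double bond in the ring, between C7 and N9. C4 stays a methylene group, now without a formal charge, sitting between N9 and C6. No atom of the product carries a formal charge. The methyl group on C7, the methyl group on C3 and the chlorinated aryl ring on C6 all come through as drawn, each still on its own ring atom.

Counted from the complex of the two partners, the energies are electronic, at B3LYP-D3(BJ)/def2-SVP in the gas phase; how far a bond has come is measured by the share made of its change in Wiberg bond order from end to end of the path. 10.9 kcal/mol is the barrier, -86.0 kcal/mol the reaction energy. The saddle point in numbers: C7-C3 2.35 Å (bond order 0.23) and C4-C6 2.60 Å (bond order 0.16). At the saddle point the two forming bonds have come 19% of their way on the mean; its class, 207 steps computed alike, has a median of 19%, with eight of ten from 16% to 20%: this step lies at that median. Halved at the median of their reaction energies, -86.8 kcal/mol, these steps show a median of 18% at the saddle points of the more downhill half and of 19% in the other half: within a point of each other: in this class the two halves do not part; this step is of the less downhill half. Taken class by class, 167 classes computed alike: the classes' saddle points lie at a median of 26% in the third with the most downhill median reaction energies (-107.9 kcal/mol to -35.0 kcal/mol), 39% in the middle third, 51% in the third at the uphill end (-7.8 kcal/mol to +38.4 kcal/mol); this step's class, at -86.8 kcal/mol, belongs to the first third; for related steps textbooks know this direction, the more downhill the earlier the saddle point, as the Hammond postulate. Within 3 points of the median of this step's class: there lie eight of ten or more of its steps, and so much a next step of the class has to allow for.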